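On the aryl ring of `N1(C[C@@H](N)C[C@@H](N)C1)c1nc(Nc2cc(c([c:4]c2)N(C[CH:6]=[CH2:9])C(=O)c2ccc(Cl)cc2)O)nc(N2[C@@H](CN)[C@@H](O)CC2)n1>>Clc1ccc(C(=O)N2c3c(O)cc(Nc4nc(nc(N5[C@H]([C@H](CC5)O)CN)n4)N4C[C@H](N)C[C@@H](C4)N)c[c:4]3[C@@H:6](C2)[CH2:9])cc1`, C4 is the radical carbon. One ring neighbour of C4 bears the amide nitrogen, which carries the allyl group and the chlorobenzoyl group. The other neighbour of that nitrogen-bearing carbon carries a hydroxyl group. The allyl group joins the nitrogen through a methylene carbon, and the next carbon, C6, is doubly bonded to the terminal C9. One bond forms, C6-C4, and C9-C6 becomes single. In the product C9 carries the radical. As drawn, the step is a five-membered ring closure by an aryl radical onto an allyl group.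

The forecaster reasoned that the aryl radical should be very reactive and that trading the weak pi bond of the alkene for a strong carbon-carbon sigma bond should make the step strongly exothermic. It concluded that the transition state should come early, with a long forming bond. The short tether was expected to shorten that bond only slightly. The forecaster argued that the main costs would be geometric. It reasoned that the amide nitrogen would have to twist to bring the allyl arm over C4. The forecaster thought that freezing the rotors of the allyl arm would add an entropic penalty to the electronic barrier.

The alkene bond in the reactant shows a C9-C6 distance of 1.32 Å at the reactant end of the path. The transition state has C6-C4 at 2.28 Å at the saddle, beside C9-C6 of length 1.35 Å at the saddle point. The guess of 2.30 Å for C6-C4 turned out 0.02 Å too long. The product has C6-C4 of length 1.52 Å at the path's product end and a C9-C6 distance of 1.48 Å at the product end.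

How large is the barrier? The origin of both geometries and energies is OrbMol v2, which is a neural network potential. For the energies, numbers mean gas-phase free energy (low modes treated after Grimme, at 298 K and 1 atm), measured from the reactant-side minimum. The computation finds a barrier of 4.6 kcal/mol. The blind guess of 7.0 kcal/mol for the barrier came out 2.4 kcal/mol too high. The step as a whole has a reaction energy that comes to -30.1 kcal/mol from start to end of the path. The path was traced from a single starting conformer. The potential was built to copy ωB97M-V/def2-TZVPD.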